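Two bonds have to break in `COC(=O)[C:6]1=[CH:7][C@H:8]2[C@@H](Br)[C@@H](C)[C@@H:5]1[O:4][C:3]2=O>>COC(=O)[C:6]1=[CH:5][C@H](C)[C@H](Br)[CH:8]=[CH:7]1.O=[C:3]=[O:4]`: C8-C3 and C5-O4. No new connection between atoms is made; what is made instead is multiple bonding among atoms that are already joined. The reactant is built on a six-membered carbocycle that holds one carbon-carbon double bond, an ester group, a bromine and a methyl group. A bridge of two atoms spans that ring: the carbonyl carbon C3 is bonded to C8, and the oxygen O4 is bonded to C5. The ester group stands on C6, the bromine on the ring carbon next to C8, and the methyl group on the ring carbon next to C5. In the product, C8-C7 rises to a double bond, C6-C5 rises to a double bond, C7-C6 drops to a single bond and O4-C3 rises to a double bond. The bridge has left as carbon dioxide, and the carbocycle keeps all six of its atoms and now holds two double bonds. As drawn, from left to right, this step is a retro-Diels-Alder loss of carbon dioxide from the bicyclic adduct of a 2-pyrone and an alkene.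

How high is the saddle point between these two ends? Is its height a single number once the level of theory is varied on fixed geometries? What does a continuum solvent do to it? And where does the step end in energy? A barrier has no meaning until its kind of energy, its zero, its level and its medium are named. What follows is electronic energy at ωB97M-V/def2-TZVP on geometries from B3LYP-D3(BJ)/def2-SVP in the gas phase wherever nothing else is named, with each barrier counted from the reactant at its lowest located minimum. On that footing, the bicyclic reactant faces a 39.1 kcal/mol barrier in electronic energy above the reactant at its lowest located minimum at ωB97M-V/def2-TZVP//B3LYP-D3(BJ)/def2-SVP in the gas phase.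

That figure belongs to one level, and the same structures can be handed to four further levels. Keeping the structures of the saddle point and of the minima on both sides as B3LYP-D3(BJ)/def2-SVP gave them, the barrier in electronic energy above the reactant at its lowest located minimum in the gas phase is 32.5 kcal/mol at B3LYP-D3(BJ)/def2-SVP, 31.1 kcal/mol at B3LYP/6-31G(d), 31.5 kcal/mol at B3LYP-D3(BJ)/6-31G(d), 29.7 kcal/mol at B3LYP-D3(BJ)/def2-TZVP and 39.1 kcal/mol at ωB97M-V/def2-TZVP. Two of these entries can also be stated as shifts against the level that supplied the geometries. For the smaller basis of the pair, set against B3LYP-D3(BJ)/def2-SVP, B3LYP/6-31G(d)//B3LYP-D3(BJ)/def2-SVP lowers the barrier, counted from the reactant at its lowest located minimum, by 1.4 kcal/mol, both in electronic energy in the gas phase (this shift includes the effect of dropping the dispersion correction). For the triple-zeta basis, set against B3LYP-D3(BJ)/def2-SVP, B3LYP-D3(BJ)/def2-TZVP//B3LYP-D3(BJ)/def2-SVP lowers the barrier, counted from the reactant at its lowest located minimum, by 2.8 kcal/mol, both in electronic energy in the gas phase.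

The medium is the last thing varied, with two continuum models for each of two solvents. The first pair reads: going from the gas phase to a conductor-like polarizable continuum model of acetonitrile at B3LYP-D3(BJ)/def2-SVP, in electronic energy, lowers the barrier, counted from the reactant at its lowest located minimum, by 1.3 kcal/mol, while going from the gas phase to the SMD (solvation model based on density) continuum model of acetonitrile at B3LYP-D3(BJ)/def2-SVP, in electronic energy, lowers the barrier, counted from the reactant at its lowest located minimum, by 1.1 kcal/mol. The second pair reads: going from the gas phase to a conductor-like polarizable continuum model of toluene at B3LYP-D3(BJ)/def2-SVP, in electronic energy, moves the barrier, counted from the reactant at its lowest located minimum, by 0.7 kcal/mol, which counts as about the same, while going from the gas phase to the SMD (solvation model based on density) continuum model of toluene at B3LYP-D3(BJ)/def2-SVP, in electronic energy, moves the barrier, counted from the reactant at its lowest located minimum, by 0.5 kcal/mol, which counts as about the same.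

There remains the other end of the path, where the monocyclic ring and carbon dioxide stand apart. The step has a reaction energy of -11.5 kcal/mol in electronic energy between the minima at the two ends of the path at B3LYP-D3(BJ)/def2-SVP in the gas phase. It also has a reaction energy of -8.2 kcal/mol in electronic energy between the minima at the two ends of the path at ωB97M-V/def2-TZVP//B3LYP-D3(BJ)/def2-SVP in the gas phase.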